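In `[H]/N=[C:8]1/[N:6]=[CH:3]C[C:5]1=C>>C=[C:5]1C[CH:3]1[N:6]=[C:8]=N`, C5-C3 forms, and C8-C5 breaks. A carbon-carbon bond forms, a carbon-carbon bond breaks, a carbon-nitrogen single bond becomes a double bond and a carbon-nitrogen double bond becomes a single bond: this pattern the step shares with the other members of its class, steps that start from one molecule, all from two public data sets, all recomputed at one level. The sorting looks at the changing bonds and at which of them share an atom, at nothing beyond in the molecule; the members hold up to 10 non-hydrogen atoms. The reactant is a five-membered ring of four carbon atoms and one nitrogen atom, N6. Round the ring, C8 is joined to N6 by a single bond, N6 to C3 by a double bond, C3 to an unlabelled methylene carbon, that carbon to C5, and C5 to C8. Outside the ring, C8 carries an imino group whose nitrogen bears one hydrogen, and C5 carries a terminal methylidene group. C3 bears one hydrogen, and N6 bears none. The new bond C5-C3 links the two ring atoms on either side of the methylene carbon. C8-N6 rises to a double bond, and C3-N6 drops to a single bond. At the saddle point the reacting atoms C3, N6, C8 and C5 form a ring of four atoms. New in the product is a three-membered ring of C3, C5 and the methylene carbon, a methylenecyclopropane. C3 now bears N6, and C8 is bonded to nitrogen alone, as the centre of a carbodiimide group.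

In this class one molecule passes through the saddle point; its barriers here are measured from the minimum at the reactant end of the path, at B3LYP-D3(BJ)/def2-SVP, gas phase, on that level's own geometries and harmonic frequencies. To the electronic barrier is added the change in zero-point energy, the energy that a molecule's vibrations keep even at absolute zero. A correction of -3.1 kcal/mol leads from this step's barrier of 86.2 kcal/mol in electronic energy to 83.1 kcal/mol with zero-point energy. -2.6 kcal/mol is the median correction over 139 of the class's steps, and -3.7 kcal/mol to -1.7 kcal/mol holds four in five of them; the step told here lies inside that range. A margin of 1.1 kcal/mol around the electronic barrier less 2.6 kcal/mol took in at least four in five of these steps: keep it for a further step. The rule's answer for this step is 83.6 kcal/mol, the calculated barrier 83.1 kcal/mol; they part by 0.5 kcal/mol: inside the margin.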